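`Cl[C:5]1=[C:7](c2ccncc2)[O:10][C:9](=[O:6])[C:4]1=[O:1]`

Let us start with what the drawing hands us. The ring of the reactant has five atoms, four carbons and one oxygen. C9 carries the exocyclic oxygen O6 and is bonded to the ring oxygen O10 on one side and to C4 on the other. C4 carries O1, and the two carbonyl carbons C4 and C9 are neighbours. O10 links C9 to C7. C5 bears the chlorine, C7 bears a pyridine ring, and C5 and C7 share the ring's double bond. Here is the step on the board: `Cl[C:5]1=[C:7](c2ccncc2)[O:10][C:9](=[O:6])[C:4]1=[O:1]>>[O+:6]#[C-:9].Cl[C:5]([C:7](c1ccncc1)=[O:10])=[C:4]=[O:1]`. The step drawn here, read from left to right, is a loss of carbon monoxide from a furan-2,3-dione to an alpha-oxoketene.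

We can do the bookkeeping from the two sides of the arrow. O10-C9 breaks and C9-C4 breaks, and C9 leaves with O6 as carbon monoxide. O10-C7 rises to a double bond, C4-C5 rises to a double bond, C9-O6 rises to a triple bond, and C5-C7 drops to a single bond.

Now, how high is the pass, and what exactly do we mean by that number? From which point do we count it? What becomes of it when we keep the geometries and change the method for the energy? And where does the path end, measured from its start?

Let us fix our convention first: unless something else is named, barriers are counted from the reactant at its lowest located minimum and given in electronic energy, in the gas phase, at ωB97M-V/def2-TZVP//B3LYP-D3(BJ)/def2-SVP. The step has a barrier of 32.2 kcal/mol at ωB97M-V/def2-TZVP//B3LYP-D3(BJ)/def2-SVP in the gas phase, in electronic energy, above the reactant at its lowest located minimum.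

Next comes the starting point of the count. One reactant stands on the left of the drawing, and we can also take our zero at the minimum that closes the path on that side. Counted from there, the calculation gives a barrier of 32.2 kcal/mol at ωB97M-V/def2-TZVP//B3LYP-D3(BJ)/def2-SVP in the gas phase, in electronic energy, above the minimum at the reactant end of the path.

Then we hold the geometries still and change the method for the energy. With the saddle point and the minima on both sides kept as optimised at B3LYP-D3(BJ)/def2-SVP, the barrier in electronic energy above the reactant at its lowest located minimum in the gas phase comes to 34.3 kcal/mol at B3LYP-D3(BJ)/def2-SVP, 30.5 kcal/mol at B3LYP-D3(BJ)/def2-TZVP, 32.3 kcal/mol at M06-2X/6-311+G(d,p) and 32.2 kcal/mol at ωB97M-V/def2-TZVP. We can also write these against the method that produced the geometries. In electronic energy in the gas phase, the change from B3LYP-D3(BJ)/def2-SVP to B3LYP-D3(BJ)/def2-TZVP//B3LYP-D3(BJ)/def2-SVP lowers the barrier, counted from the reactant at its lowest located minimum, by 3.8 kcal/mol. Likewise, in electronic energy in the gas phase, the change from B3LYP-D3(BJ)/def2-SVP to M06-2X/6-311+G(d,p)//B3LYP-D3(BJ)/def2-SVP lowers the barrier, counted from the reactant at its lowest located minimum, by 2.0 kcal/mol.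

That leaves the far end of the path, where the ketene and carbon monoxide stand. The path shows a 25.2 kcal/mol reaction energy at B3LYP-D3(BJ)/def2-SVP in the gas phase, in electronic energy, between the minima at the two ends of the path. It also shows a 17.5 kcal/mol reaction energy at ωB97M-V/def2-TZVP//B3LYP-D3(BJ)/def2-SVP in the gas phase, in electronic energy, between the minima at the two ends of the path.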